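Question: how high is the barrier for the addition of `N#CC#[N+][O-]` to `C=C(COC)C(=O)OC`, and which different values can be quoted for that one saddle point?

Begin with the structures as drawn. In `N#C[C:2]#[N+:3][O-:8]` the carbon C2 carries a cyano group and is bonded to N3, which bears the formal positive charge; O8 bears the negative one. In `COC[C:4](C(=O)OC)=[CH2:1]` the carbon C4 carries a methyl ester group and a methoxymethyl group, while C1 is a plain methylene end. C2-C4 forms and O8-C1 forms, and the reacting atoms make a ring of five atoms at the transition state, with the ester carbonyl group s-cis to the reacting C4-C1 double bond. The product is `COC[C@@:4]1(C(=O)OC)[CH2:1][O:8][N:3]=[C:2]1C#N`, in which C4 has four carbon neighbours.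

The forecaster reasoned that a dipole bearing a cyano group would react readily with an alkene bearing an ester, thanks to a narrow frontier gap. It expected some cost of distortion from building a quaternary carbon at C4. For the reaction energy, the forecaster argued that trading pi bonds for two new sigma bonds in an unstrained ring should release much energy.

A convention comes before any value: energies are given in electronic energy at ωB97M-V/def2-TZVP//B3LYP-D3(BJ)/def2-SVP in the gas phase, unless something else is named, and a barrier is counted from the separated molecules. For this addition the calculation finds a barrier of 13.6 kcal/mol in electronic energy above the separated molecules at ωB97M-V/def2-TZVP//B3LYP-D3(BJ)/def2-SVP in the gas phase. The blind forecast of 12.0 kcal/mol for the barrier in electronic energy above the separated molecules at ωB97M-V/def2-TZVP//B3LYP-D3(BJ)/def2-SVP in the gas phase came out 1.6 kcal/mol too low, which counts as a hit. The two sides of the reaction are separated by a -50.0 kcal/mol reaction energy in electronic energy between the separate, relaxed molecules of the two sides at ωB97M-V/def2-TZVP//B3LYP-D3(BJ)/def2-SVP in the gas phase. On that quantity, the blind forecast of -45.0 kcal/mol for the reaction energy in electronic energy between the separate, relaxed molecules of the two sides at ωB97M-V/def2-TZVP//B3LYP-D3(BJ)/def2-SVP in the gas phase came out 5.0 kcal/mol too high.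

Now the kind of energy. As for the zero-point term, going from electronic energy to electronic energy with zero-point energy at B3LYP-D3(BJ)/def2-SVP in the gas phase moves the barrier, counted from the separated molecules, by 0.4 kcal/mol, which counts as about the same. The enthalpy of activation is the difference in enthalpy, thermal terms included, between the saddle point and the starting molecules. Here going from electronic energy to enthalpy at B3LYP-D3(BJ)/def2-SVP in the gas phase moves the barrier, counted from the separated molecules, by 0.0 kcal/mol, which counts as about the same. With the free energy the value changes: going from electronic energy to free energy (harmonic, 1 atm) at B3LYP-D3(BJ)/def2-SVP in the gas phase raises the barrier, counted from the separated molecules, by 11.8 kcal/mol. Treating the low modes differently, going from electronic energy to free energy (low modes after Grimme, 1 atm) at B3LYP-D3(BJ)/def2-SVP in the gas phase raises the barrier, counted from the separated molecules, by 12.6 kcal/mol. The harmonic treatment at the other standard state yields a barrier of 23.5 kcal/mol in free energy (harmonic, 1 M) above the separated molecules at ωB97M-V/def2-TZVP//B3LYP-D3(BJ)/def2-SVP in the gas phase, and with the low modes corrected the saddle point stands at a barrier of 24.4 kcal/mol in free energy (low modes after Grimme, 1 M) above the separated molecules at ωB97M-V/def2-TZVP//B3LYP-D3(BJ)/def2-SVP in the gas phase.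

Finally the level of theory, with the geometries kept fixed: on the geometries optimised at B3LYP-D3(BJ)/def2-SVP, the saddle point's and those of the minima on both sides, the barrier in electronic energy above the separated molecules in the gas phase comes to 10.0 kcal/mol at B3LYP-D3(BJ)/def2-SVP, 17.2 kcal/mol at B3LYP/6-31G(d), 14.9 kcal/mol at M06-2X/6-311+G(d,p), 14.3 kcal/mol at ωB97X-D/6-311+G(d,p) and 13.6 kcal/mol at ωB97M-V/def2-TZVP. Against the geometry's own level, in electronic energy in the gas phase, the change from B3LYP-D3(BJ)/def2-SVP to B3LYP/6-31G(d)//B3LYP-D3(BJ)/def2-SVP raises the barrier, counted from the separated molecules, by 7.2 kcal/mol. Likewise, in electronic energy in the gas phase, the change from B3LYP-D3(BJ)/def2-SVP to M06-2X/6-311+G(d,p)//B3LYP-D3(BJ)/def2-SVP raises the barrier, counted from the separated molecules, by 4.9 kcal/mol. For the remaining functional, in electronic energy in the gas phase, the change from B3LYP-D3(BJ)/def2-SVP to ωB97X-D/6-311+G(d,p)//B3LYP-D3(BJ)/def2-SVP raises the barrier, counted from the separated molecules, by 4.3 kcal/mol.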